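`Clc1cccc([C:3](/[CH:9]=[CH:6]\[CH:4]=[CH2:8])=[CH2:5])c1>>Clc1cccc([C:3]2=[CH:9][CH:6]=[CH:4][CH2:8][CH2:5]2)c1`

`OC[C:3](/[CH:9]=[CH:6]\[CH:4]=[CH2:8])=[CH2:5]>>OC[C:3]1=[CH:9][CH:6]=[CH:4][CH2:8][CH2:5]1`

As drawn, from left to right, either reaction is a 6 pi electrocyclic ring closure.

The single change between the two structures is the group on C3: the 3-chlorophenyl member carries a benzene ring there with a chlorine at the meta position, and the hydroxymethyl member carries a methylene bearing a hydroxyl group. The rest of the two starting molecules is identical. Each is an open chain of six carbons, running C5, C3, C9, C6, C4, C8, with three double bonds: C3-C5, C6-C9 and C8-C4. The middle one, C6-C9, is drawn cis, with C3 and C4 on the same side of it. In both reactions the two chain ends join: C8-C5 forms, and no bond breaks. C3-C5, C6-C9 and C8-C4 each drop to a single bond, while C9-C3 and C4-C6 each rise to a double bond. The changed group stands on C3, which is one of the six chain atoms and is bonded directly to C5, an end of the new bond. Each product is a six-membered ring with two adjoining double bonds, and the group stays on a carbon of one of those double bonds.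

No lower barrier is named where the two lie within 1.0 kcal/mol; the two barriers have the same kind of zero: the reactant at its lowest located minimum; every barrier below is an electronic energy at B3LYP-D3(BJ)/def2-SVP; no structure is optimised anew in the solvent model: the geometries are the gas-phase ones.

In the gas phase, the 3-chlorophenyl member has a barrier of 24.1 kcal/mol and the hydroxymethyl member one of 26.0 kcal/mol, a gap of 1.9 kcal/mol with the 3-chlorophenyl member as the lower.

The barriers in a conductor-like polarizable continuum model of acetonitrile are 23.9 kcal/mol for the 3-chlorophenyl member and 25.8 kcal/mol for the hydroxymethyl member, a gap of 1.9 kcal/mol with the 3-chlorophenyl member as the lower.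

The change from the gas phase to the conductor-like model of acetonitrile moves the 3-chlorophenyl member's barrier by -0.2 kcal/mol and the hydroxymethyl member's by -0.2 kcal/mol; the gap, the hydroxymethyl member's barrier less the 3-chlorophenyl member's, stays at +1.9 kcal/mol: unchanged to the tenth.

With 108 pairs of 88 reactions of this class counted, a single barrier moves by a median of 0.2 kcal/mol, the gap of a pair by a median of 0.2 kcal/mol, signs left aside; eight of ten gaps stay within 0.5 kcal/mol; where the gap is called in the gas phase, in 74 pairs, the order holds in the conductor-like model of acetonitrile in 67, turns in none and is too close to call in 7; this pair is one of those counted.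

As for a further pair of this class, take the gap in the gas phase as the estimate of the gap in the conductor-like model of acetonitrile, usually to within 0.5 kcal/mol; a barrier by itself moves by 0.2 kcal/mol in the median, no further than a gap (0.2 kcal/mol); what is counted is what the change of medium does to a pair's gap, not the error of the continuum model.

For this pair the gap's move is 0.0 kcal/mol: within the 0.5 kcal/mol that covers eight cases of ten; the order of the two holds, with the 3-chlorophenyl member the lower in the gas phase as in the conductor-like model of acetonitrile.

How often such an estimate holds was counted on some computed cases of the class; for further cases it may hold less often.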